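`C[C:6]1=[C:2](C2CCCC2)[O:7][C:5](=[O:1])[C:9]1=[O:3]`

You see a methyl group on C6 and a cyclopentyl group on C2, and these two carbons share the ring double bond of the left-hand molecule in `C[C:6]1=[C:2](C2CCCC2)[O:7][C:5](=[O:1])[C:9]1=[O:3]>>C[C:6]([C:2](C1CCCC1)=[O:7])=[C:9]=[O:3].[C-:5]#[O+:1]`. The step drawn here, read from left to right, is a loss of carbon monoxide from a furan-2,3-dione to an alpha-oxoketene. What is the molecule on the left? It is a five-membered ring of four carbons and one oxygen, with O7 between C2 and C5. C5 and C9 are neighbours in that ring, and each carries a carbonyl oxygen: O1 on C5, O3 on C9. Which bonds go? Two bonds break, O7-C5 and C5-C9, and these are the two ring bonds at C5. C5 leaves with O1 as the second product, carbon monoxide, drawn with a triple bond between C5 and O1, a formal negative charge on carbon and a formal positive charge on oxygen. Which bonds are new? You find no bond between atoms that were apart on the left. What you find on the right is an open chain. C2 bears O7 as a ketone carbonyl: O7-C2 rises to a double bond, and C6-C2 drops to a single bond. C9-C6 rises to a double bond, and C6, C9 and O3 make up the ketene unit. The energies are electronic, in the gas phase; both levels are run on one set of geometries, from B3LYP-D3(BJ)/def2-SVP; reaction energies are differences between the separate, relaxed molecules of the two sides. At B3LYP-D3(BJ)/def2-SVP this step's reaction energy is 22.9 kcal/mol; at ωB97M-V/def2-TZVP it is 16.4 kcal/mol: the reaction energy shifts by -6.5 kcal/mol. Within the class, over 350 counted steps, the median shift is -8.0 kcal/mol, with eight of ten between -8.7 kcal/mol and -6.3 kcal/mol; this step is among those counted and lies inside that span. For a further step in this class, its reaction energy at B3LYP-D3(BJ)/def2-SVP less 8.0 kcal/mol stands for the one at ωB97M-V/def2-TZVP; 1.7 kcal/mol is the margin, as far as that span reaches from the median; that margin is on the change of level alone. For this step the rule yields 22.9 kcal/mol less 8.0 kcal/mol, that is 14.9 kcal/mol; the calculation at ωB97M-V/def2-TZVP has 16.4 kcal/mol, a gap of 1.5 kcal/mol, inside the margin.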